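`C[N+:5]([B-:3](F)(F)[CH2:4][C:7](c1ccc(Cl)cc1)=[CH2:6])=[CH2:8]>>C[N:5]([B:3](F)F)[CH2:8][CH2:6][C:7](c1ccc(Cl)cc1)=[CH2:4]`

`C[N+:5]([B-:3](F)(F)[CH2:4][C:7](c1cccc(C#N)c1)=[CH2:6])=[CH2:8]>>C[N:5]([B:3](F)F)[CH2:8][CH2:6][C:7](c1cccc(C#N)c1)=[CH2:4]`

Each of the two reactions drawn here, read from left to right, is a transfer of the allyl group from boron to the imine carbon within the adduct of an allylborane with an imine, over a ring of six, giving an aminoborane.

The 4-chlorophenyl member and the 3-cyanophenyl member share the same reacting frame. Boron B3 carries two fluorines and is bonded to the nitrogen N5 and to the methylene carbon C4. N5 carries a methyl group and a double bond to the methylene carbon C8. As drawn, N5 has a positive formal charge and B3 a negative one. C4 is bonded to C7, and C7 has a double bond to the terminal methylene carbon C6. Counting round from boron, B3, N5, C8, C6, C7 and C4 are the six atoms of the ring named above.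

The bond changes are also the same in both members. The new bond C6-C8 forms and C4-B3 breaks. C6-C7 drops to a single bond, C7-C4 rises to a double bond and N5-C8 drops to a single bond.

The one group that differs is the aryl ring on C7. C7 neither gains nor loses a bond of its own, and it stands next to both C4 and C6, the carbons where a bond breaks and a bond forms. In the 4-chlorophenyl member, the chlorine stands para to the ring carbon attached to C7. In the 3-cyanophenyl member, the cyano group stands meta to that carbon.

Each product is a neutral open-chain aminoborane. N5 carries the methyl group, B3 with its two fluorines, and C8, and C8 is bonded to C6. C7 keeps its aryl ring and now has a double bond to the terminal methylene carbon C4.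

All barriers here are electronic energies in the gas phase; gaps of 1.0 kcal/mol or less are left uncalled; a barrier means, for both members, the height above the reactant at its lowest located minimum; the geometries come from B3LYP-D3(BJ)/def2-SVP for both levels.

The 4-chlorophenyl member's barrier stands at 4.7 kcal/mol and the 3-cyanophenyl member's at 4.4 kcal/mol at B3LYP/def2-SVP; at 0.3 kcal/mol apart the two are too close to call.

At B3LYP-D3(BJ)/def2-SVP, the 4-chlorophenyl member has a barrier of 3.4 kcal/mol and the 3-cyanophenyl member one of 4.7 kcal/mol: the 4-chlorophenyl member has the lower barrier, by 1.3 kcal/mol.

Set against B3LYP/def2-SVP, B3LYP-D3(BJ)/def2-SVP moves the 4-chlorophenyl member's barrier by -1.3 kcal/mol and the 3-cyanophenyl member's by +0.3 kcal/mol; the 3-cyanophenyl member's barrier less the 4-chlorophenyl member's makes a gap of -0.3 kcal/mol before the change and of +1.3 kcal/mol after, a move of 1.6 kcal/mol.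

Over 182 counted pairs, made of 134 reactions of this class, barriers move by 1.4 kcal/mol in the median, gaps by 0.4 kcal/mol, each taken without its sign; in eight of ten pairs the gap moves by 1.5 kcal/mol at most; 113 of the pairs have a gap that is called at B3LYP/def2-SVP: at B3LYP-D3(BJ)/def2-SVP the order is kept in 99 of these, turned round in none and too close to call in 14; this pair is among those counted.

When a further pair of the class is taken up, the gap at B3LYP/def2-SVP stands for the gap at B3LYP-D3(BJ)/def2-SVP, give or take 1.5 kcal/mol in eight cases of ten; a single barrier is another matter: its median move, 1.4 kcal/mol, is at least twice the gap's, 0.4 kcal/mol; these numbers leave aside how near either level comes to the truth.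

Here the gap moves by 1.6 kcal/mol, which is beyond the allowance of 1.5 kcal/mol; at B3LYP/def2-SVP the two are too close to call; at B3LYP-D3(BJ)/def2-SVP the 4-chlorophenyl member has the lower barrier.

How often such an estimate holds was counted on some computed cases of the class; for further cases it may hold less often.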